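The forecaster thought first of a four-membered ring closed by two double bonds adding to each other. We put the two reactants on the board, `N[C:4](N)=[NH:5]` and `C/[CH:9]=[CH:6]\O`, and beside them the product `C[C@@H:9]1[NH:5][C:4](N)(N)[C@@H:6]1O`. We read the drawings ourselves before we go on. C4 carries two amino groups and is doubly bonded to N5. C6 carries the hydroxyl group and is doubly bonded to C9, which carries the methyl group. In the product C6-C4 forms and C9-N5 forms, so a ring of four atoms closes. In the product drawing C6-C9 drops to a single bond, and C4-N5 drops to a single bond.

Now the reasoning of someone who sees only these drawings. The forecaster reasoned that such an addition of two double bonds should be electronically disfavoured. It reasoned that both pi systems would have to be distorted to reach the saddle point, and that the small saturated ring of the product would add to the cost. Both points were expected to push the barrier up. The forecaster argued that the substituents would not help. In the forecaster's view the hydroxyl group should make C9 the nucleophilic carbon of the enol, while C6 would be the carbon that has to bond to C4. It reasoned that the two amino groups would dull the electrophilic character of C4. The forecaster concluded that the polarity would be mismatched, so that no charge-separated character should pull one new bond away from the other. It expected both new bonds to be partly made at the saddle point, and it expected the carbon-carbon contact to be the shorter of the two. The forecaster judged that the transition state would be central.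

We turn to the calculation.

The energies are electronic energies at B3LYP-D3/TZVP in the gas phase, each side as the set optimised it, each molecule on its own: the energies and the saddle point come from the RGD1 data set, which assigned the saddle point to this reaction with a trained classifier and reports no path followed from it at a DFT level. Ours are the bond orders (Wiberg, IAO basis) and the IAO charges, at B3LYP-D3(BJ)/def2-SVP on the set's geometries.

What do the two new contacts look like at the saddle point? The calculation gives C6-C4 at 1.84 Å and C9-N5 at 2.35 Å at the transition state. For the same two contacts it gives a C6-C4 bond order of 0.55 and a C9-N5 bond order of 0.35. On how far each has come: C6-C4 stands at 60% of its change in bond order, and C9-N5 stands at 35% of its change in bond order. The two former double bonds show a C6-C9 bond order of 1.24 and a C4-N5 bond order of 1.25. We also note that on average the two forming bonds stand at 48% of their change in bond order.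

How high does all this sit? The calculation gives a barrier above the separate reactants that comes to 66.9 kcal/mol. For the balance of the two sides it gives a reaction energy of 7.7 kcal/mol. For the way back it gives a reverse barrier of 59.2 kcal/mol above the product.

Now we go down the board item by item. On the carbon-carbon contact: the blind forecast of 2.05 Å for C6-C4 at the transition state came out 0.21 Å too long. On the carbon-nitrogen contact: the forecast of 2.25 Å for C9-N5 came out 0.10 Å too short, which counts as a hit. On the position of the saddle point: the blind forecast that the transition state would be central holds: this is a central transition state. On the height: the blind forecast of 42.0 kcal/mol for the barrier came out 24.9 kcal/mol too low.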